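`C[C@@:2]1([C:3]#[N:9])CN1`

A methyl group and a cyano group sit on the ring carbon C2 in the step `C[C@@:2]1([C:3]#[N:9])CN1>>C[C@@:2]1([N+:9]#[C-:3])CN1`. In this step, as in every member of its class, a carbon-nitrogen bond forms and a carbon-carbon bond breaks; the members are steps that start from one molecule, all from two public data sets and recomputed here. The sorting looks at the changing bonds and at which of them share an atom, at nothing beyond in the molecule; the members hold up to 10 non-hydrogen atoms. The reactant is an aziridine: a three-membered ring of two carbons and one nitrogen. The ring nitrogen bears one hydrogen and has no carbon neighbour outside the ring, and the third ring member is a methylene group with its two hydrogens. The ring carbon C2 is quaternary: its four bonds go to the methyl carbon, the methylene carbon, the ring nitrogen and C3. C3 is the carbon of the cyano group and is joined to N9 by a triple bond. N9 is a terminal atom, with no hydrogen and no other neighbour, and neither C3 nor N9 carries a formal charge in the reactant. The C2-C3 bond breaks and the C2-N9 bond forms, both at C2, so the two-atom unit changes its point of attachment from its carbon to its nitrogen. The product is an isocyanide: C2 now bears N9, which carries a formal positive charge, and C3 is the terminal atom, with a formal negative charge. Geometries from B3LYP-D3(BJ)/def2-SVP; on them electronic energies in the gas phase, barriers from the minimum at the reactant end of the path. From B3LYP/def2-SVP to B3LYP-D3(BJ)/def2-SVP this step's barrier goes from 61.9 kcal/mol to 61.4 kcal/mol: by -0.5 kcal/mol. The class's own record, 297 steps computed alike: a median move of -0.3 kcal/mol, eight of ten from -1.0 kcal/mol to +0.4 kcal/mol: this step lies inside that span. The class's median move is small, -0.3 kcal/mol, so it is the allowance that counts; for a next step computed alike expect the barrier at B3LYP-D3(BJ)/def2-SVP within 0.7 kcal/mol of its barrier at B3LYP/def2-SVP plus the class's median: in the class itself that held for eight of ten or more of the steps. Left as it stands, this step's 61.9 kcal/mol at B3LYP/def2-SVP lies 0.5 kcal/mol from its barrier at B3LYP-D3(BJ)/def2-SVP; the sum with the median, 61.6 kcal/mol, is 0.2 kcal/mol off, within the allowance. This step is one of the 297 steps counted.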